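Here is the step as drawn: `CO[C-:5]([CH:6]=[CH2:8])[N+:3](C)=[CH2:2]>>CO[C:5]1=[CH:6][CH2:8][CH2:2][N:3]1C`. I start with what sits where. C5 bears a formal negative charge, a methoxy group and a vinyl group made of C6 and C8. Next to it stands N3, with a formal positive charge and a methyl group. N3 is double-bonded to C2, a methylene end. C8 is the other methylene end. On the right both formal charges are gone, and a five-membered ring holds C5, C6, C8, C2 and N3. The methoxy group stays on C5 and the methyl group stays on N3.

As drawn, from left to right, this step is a 1,5-electrocyclisation of a C-vinyl azomethine ylide.

I read the bonds off the drawing. C2-C8 forms. C5-C6 rises to a double bond. N3-C2 drops to a single bond. C6-C8 drops to a single bond.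

Now the calculation. The saddle point and the minima on both sides were optimised at B3LYP-D3(BJ)/def2-SVP, and each further level is a single point on those geometries. Two questions stay open. How high is the barrier to closing this ring? How far does that number differ from level to level?

Barriers are counted from the reactant at its lowest located minimum; unless something else is named they are given in electronic energy, in the gas phase, at B3LYP-D3(BJ)/def2-SVP. The calculation gives a barrier in electronic energy above the reactant at its lowest located minimum at B3LYP-D3(BJ)/def2-SVP in the gas phase that comes to 10.0 kcal/mol. For the whole step I note a reaction energy of -42.5 kcal/mol in electronic energy between the separate, relaxed molecules of the two sides at B3LYP-D3(BJ)/def2-SVP in the gas phase.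

I keep this functional and change the basis set. What comes out for the barrier? On those geometries I find a barrier in electronic energy above the reactant at its lowest located minimum at B3LYP-D3(BJ)/6-31G(d)//B3LYP-D3(BJ)/def2-SVP in the gas phase that comes to 9.9 kcal/mol. The whole step carries a reaction energy of -44.3 kcal/mol in electronic energy between the separate, relaxed molecules of the two sides at B3LYP-D3(BJ)/6-31G(d)//B3LYP-D3(BJ)/def2-SVP in the gas phase. Going from B3LYP-D3(BJ)/def2-SVP to B3LYP-D3(BJ)/6-31G(d)//B3LYP-D3(BJ)/def2-SVP, in electronic energy in the gas phase, moves the barrier, counted from the reactant at its lowest located minimum, by 0.1 kcal/mol, which counts as about the same.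

Next functional, with that same basis set. I write down a barrier in electronic energy above the reactant at its lowest located minimum at M06-2X/6-31G(d)//B3LYP-D3(BJ)/def2-SVP in the gas phase that comes to 9.8 kcal/mol. For the step I note a reaction energy of -50.6 kcal/mol in electronic energy between the separate, relaxed molecules of the two sides at M06-2X/6-31G(d)//B3LYP-D3(BJ)/def2-SVP in the gas phase. Going from B3LYP-D3(BJ)/def2-SVP to M06-2X/6-31G(d)//B3LYP-D3(BJ)/def2-SVP, in electronic energy in the gas phase, moves the barrier, counted from the reactant at its lowest located minimum, by 0.2 kcal/mol, which counts as about the same.

I stay with this functional and swap the basis set again. Here I get a barrier in electronic energy above the reactant at its lowest located minimum at M06-2X/def2-TZVP//B3LYP-D3(BJ)/def2-SVP in the gas phase that comes to 11.3 kcal/mol. The step carries a reaction energy of -46.1 kcal/mol in electronic energy between the separate, relaxed molecules of the two sides at M06-2X/def2-TZVP//B3LYP-D3(BJ)/def2-SVP in the gas phase. Going from B3LYP-D3(BJ)/def2-SVP to M06-2X/def2-TZVP//B3LYP-D3(BJ)/def2-SVP, in electronic energy in the gas phase, raises the barrier, counted from the reactant at its lowest located minimum, by 1.3 kcal/mol.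

The third functional comes with two basis sets. I begin with the basis set of the geometry's own level. That gives me a barrier in electronic energy above the reactant at its lowest located minimum at ωB97X-D/def2-SVP//B3LYP-D3(BJ)/def2-SVP in the gas phase that comes to 8.4 kcal/mol. I note a reaction energy of -52.1 kcal/mol in electronic energy between the separate, relaxed molecules of the two sides at ωB97X-D/def2-SVP//B3LYP-D3(BJ)/def2-SVP in the gas phase for the step. Going from B3LYP-D3(BJ)/def2-SVP to ωB97X-D/def2-SVP//B3LYP-D3(BJ)/def2-SVP, in electronic energy in the gas phase, lowers the barrier, counted from the reactant at its lowest located minimum, by 1.6 kcal/mol.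

One level remains, and I take it now. On the same geometries I get a barrier in electronic energy above the reactant at its lowest located minimum at ωB97X-D/6-311+G(d,p)//B3LYP-D3(BJ)/def2-SVP in the gas phase that comes to 9.4 kcal/mol. The step carries a reaction energy of -49.7 kcal/mol in electronic energy between the separate, relaxed molecules of the two sides at ωB97X-D/6-311+G(d,p)//B3LYP-D3(BJ)/def2-SVP in the gas phase. Going from B3LYP-D3(BJ)/def2-SVP to ωB97X-D/6-311+G(d,p)//B3LYP-D3(BJ)/def2-SVP, in electronic energy in the gas phase, moves the barrier, counted from the reactant at its lowest located minimum, by 0.6 kcal/mol, which counts as about the same.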